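Bonds to make and break in this step, read by label off `C/[C:5](O)=[C:3](/C)[N:8](N)[CH:7]=O>>C[C:5](O)([CH:7]=O)/[C:3](C)=[N:8]/N`: C5-C7 forms, N8-C7 breaks. Its class: steps of two public data sets, computed anew, in which bonds between the same elements form, break and change their order in the same pattern.

Reactant, for my later self: `C/[C:5](O)=[C:3](/C)[N:8](N)[CH:7]=O`, an open chain with no ring anywhere. The carbon-carbon double bond runs between C3 and C5. C5 carries a methyl group and a hydroxyl group, so that end of the molecule is an enol. C3 carries the second methyl group and N8, and as drawn the two methyl groups stand trans across the double bond. N8 has three single bonds: to C3, to the nitrogen of an amino group, and to C7. C7 is a formyl carbon with its hydrogen and its doubly bonded oxygen, so C7 and N8 make up an amide unit.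

Comparing the two sides, the formyl group sits on N8 in the reactant and on C5 in the product. Two further bonds change with that shift: C3-C5 drops to a single bond, and N8-C3 rises to a double bond. The methyl groups, the hydroxyl group and the amino group keep their places on their atoms. At the saddle point, C3, C5, C7 and N8 form a ring of four atoms.

The product is the hydrazone `C/[C:3](=[N:8]\N)[C:5](C)(O)[CH:7]=O`. New in it are the C5-C7 bond and the double bond between C3 and N8. C5 now bears four different groups: methyl, hydroxyl, formyl and C3. N8 now bears the amino group, drawn trans to C5 across the new double bond.

Electronic energies in the gas phase, barriers from the minimum at the reactant end of the path; both levels on geometries from B3LYP-D3(BJ)/def2-SVP. This step's barrier reads 59.1 kcal/mol at M06-2X/def2-TZVP and 59.5 kcal/mol at ωB97M-V/def2-TZVP, a move by +0.4 kcal/mol. Of its class 196 steps are computed alike: for them that move has a median of -1.6 kcal/mol, and eight of ten lie between -2.2 kcal/mol and 0.0 kcal/mol: this step lies over the upper end of that span. For a next step of this class computed alike: add the class's median to the barrier at M06-2X/def2-TZVP and allow for 1.6 kcal/mol: in eight of ten or more of these steps the sum lay that near the barrier at ωB97M-V/def2-TZVP. For this step the sum did not come within the allowance: 57.5 kcal/mol, 2.0 kcal/mol from its barrier at ωB97M-V/def2-TZVP; without the median added the miss is 0.4 kcal/mol; this step is one of the 196 steps counted.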